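Let us start with what is drawn. The reactant is `C=[C:5](O)[N:4](C)N[CH:8]=[O:2]`. C5 is the inner carbon of a vinyl unit: it carries a terminal methylene group, a hydroxyl group and N4. N4 bears a methyl group and is joined to a second nitrogen, which has a hydrogen and the formyl carbon C8. C8 is double-bonded to O2. The product is `C=[C:5](O)[O:2][CH:8]1N[N:4]1C`. There the hydroxyvinyl carbon hangs on O2, and C8, N4 and the other nitrogen make up a three-membered ring.

So the bookkeeping is short. N4-C8 forms. C5-O2 forms. N4-C5 breaks. C8-O2 drops to a single bond. The reacting atoms N4, C5, O2 and C8 form a ring of four atoms at the transition state.

What would one say from the structures alone? The forecaster reasoned that the carbonyl oxygen should be the attacking atom and that O2 would move onto C5 at the outset. It reasoned that the tie between N4 and C5 should then loosen and free the nitrogen lone pair. Only afterwards, the forecaster thought, could N4 swing over to C8. From this it expected the oxygen-to-carbon bond to change ahead of the ring closure, and it expected one transition state with a path in two recognizable stages. The forecaster argued that the amide conjugation would be given up and a small ring with two nitrogens would have to be built. It expected the product to be costly, the transition state to be late, and the barrier to be large.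

Now we walk the path. Two conventions before any number goes on the board: energies are given in electronic energy at B3LYP-D3(BJ)/def2-SVP in the gas phase, unless something else is named, and a barrier is counted from the minimum at the reactant end of the path, and bond orders are Wiberg bond orders in the IAO basis.

We look at the start of the stretch and ask where N4 stands relative to C8 and where O2 stands relative to C5: at 2% of the stretch of the path in which the bonds change the electronic energy at B3LYP-D3(BJ)/def2-SVP in the gas phase is 35.8 kcal/mol above the minimum at the reactant end of the path, with N4-C8 at 2.01 Å (bond order 0.16), C5-O2 at 2.61 Å (0.01), N4-C5 at 1.42 Å (1.03).

Next we want the sequence of the two new bonds. N4-C8 is half changed at 31% of the stretch of the path in which the bonds change, whereas C5-O2 is half changed at 75% of that stretch. Concerning that sequence, the blind forecast that C5-O2 would change before N4-C8 along the path does not hold: along the path N4-C8 changes before C5-O2. For the bond that has to go, along the path N4-C5 lags behind N4-C8. So the forecast that N4-C5 would loosen before N4 swung over to C8 does not hold either.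

Where is the top? The transition state lies at 73% of the stretch of the path in which the bonds change. On the position of the saddle point, the blind forecast that the transition state would be late holds: judged by how far the bond changes have come, the transition state is late. The forecast that the path would run in two stages does not hold: the path has a single stage.

How high is it? For the climb the path yields a barrier of 91.3 kcal/mol in electronic energy above the minimum at the reactant end of the path at B3LYP-D3(BJ)/def2-SVP in the gas phase. A single-point energy on the same geometry leaves a barrier of 87.0 kcal/mol in electronic energy above the minimum at the reactant end of the path at ωB97M-V/def2-TZVP//B3LYP-D3(BJ)/def2-SVP in the gas phase. As to the height, the blind forecast of 58.0 kcal/mol for the barrier in electronic energy above the minimum at the reactant end of the path at B3LYP-D3(BJ)/def2-SVP in the gas phase came out 33.3 kcal/mol too low.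

Finally we go to the far end of the stretch and look at the three-membered ring, at the new link from O2 to C5, and at what remains between N4 and C5: at 98% of the stretch of the path in which the bonds change the electronic energy at B3LYP-D3(BJ)/def2-SVP in the gas phase is 69.8 kcal/mol above the minimum at the reactant end of the path, with N4-C8 at 1.39 Å (bond order 0.99), C5-O2 at 1.53 Å (0.85), N4-C5 at 2.14 Å (0.10).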